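Which groups sit at the reacting atoms of this step, and which bonds differ between its two sides?

The groups on the reacting atoms can be read straight from the drawing: `CC(=O)[N:8]=[S@:7](c1ccncc1)[CH2:1][C:2](C)=[CH2:6]>>CC(=O)[N:8]([CH2:6][C:2](C)=[CH2:1])[S:7]c1ccncc1`. As drawn, from left to right, this step is a [2,3] rearrangement of an allyl sulfilimine to an N-allyl sulfenamide.

Take the left side first, and go through it atom by atom. S7 has three partners: a pyridine ring, joined through the ring carbon opposite the ring nitrogen; N8, through a double bond; and C1, a methylene carbon. S7 also bears a stereo mark in this drawing. N8 carries an acetyl group. C1 is joined to C2, which bears a methyl group and is double-bonded to C6, a methylene end.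

Now the right side. N8 has three partners here: the acetyl group, S7 and C6. S7 has two partners, N8 and the pyridine ring, and it bears no stereo mark. C6 is a methylene carbon between N8 and C2. C2 bears the methyl group and is double-bonded to C1, which is now the methylene end.

Set the two sides next to each other and the changes can be named one at a time. C6-N8 forms as a new bond. C1-S7 breaks. C2-C1 rises to a double bond, and C6-C2 drops to a single bond. The sulfur-nitrogen bond is drawn double on the left and single on the right.

All energies are electronic energies in the gas phase; one set of geometries, optimised at B3LYP-D3(BJ)/def2-SVP, serves both levels; reaction energies are differences between the reactant and the product, each at its lowest located minimum. This step's reaction energy reads -27.2 kcal/mol at M06-2X/def2-TZVP and -25.3 kcal/mol at ωB97M-V/def2-TZVP, a shift of +1.9 kcal/mol. In this class, with 70 steps counted, the shift has a median of +1.2 kcal/mol, eight of ten from +0.4 kcal/mol to +1.8 kcal/mol; among those counted, this step lies over that span. On a further step of the class, its reaction energy at M06-2X/def2-TZVP plus 1.2 kcal/mol stands for the one at ωB97M-V/def2-TZVP, give or take 0.8 kcal/mol, as far as that span reaches from the median; such a margin covers the move from one level to the other and says nothing of the error left at the second; a margin of more than half the median (0.8 kcal/mol on 1.2 kcal/mol) leaves the sign of the shift settled in eight cases of ten and its size open between +0.4 kcal/mol and +1.8 kcal/mol: what carries over is which way, not how far. This step by the rule: -27.2 kcal/mol plus 1.2 kcal/mol comes to -26.0 kcal/mol, where ωB97M-V/def2-TZVP gives -25.3 kcal/mol; the difference, 0.7 kcal/mol, is inside the margin; taken over unchanged, the value at M06-2X/def2-TZVP would lie 1.9 kcal/mol from the one at ωB97M-V/def2-TZVP; a step beyond the span's end nearer the median can still lie inside the margin, which is the span's longer side.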